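The bonds to be made and broken can be read off `O=[c:2]1[o:5][n:8][c:4]([CH2:6]CC(F)F)[o:3]1>>O=[C:2]=[O:5].FC(F)C[CH2:6][N:8]=[C:4]=[O:3]`: the methylene carbon C6 leaves C4 for N8, as C6-C4 breaks and C6-N8 forms, and the ring comes apart where N8-O5 breaks and C2-O3 breaks. The reactant is an uncharged five-membered ring whose atoms run C2, O5, N8, C4, O3 and back to C2. C2 stands between the ring oxygens O3 and O5 and carries a carbonyl oxygen outside the ring. N8 is the ring nitrogen, with O5 on one side and C4 on the other. C4 stands between N8 and O3 and bears the side chain through C6. From C6 the chain runs through a second methylene group to a carbon that bears two fluorine atoms and one hydrogen. Two molecules come out of the one ring. One is carbon dioxide, in which O5-C2 rises to a double bond and C2 bears its two oxygens. The other is an isocyanate, in which N8 now bears C6 and C4-O3 rises to a double bond.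

The numbers of 49 reactions of our own computing, each, as drawn, a loss of carbon dioxide from a dioxazolone to an isocyanate (the Lossen type), stand together on a card (a summary in numbers, counted over reactions of one class) of this reaction's class; without exception they start from a 1,4,2-dioxazol-5-one whose position 3 is bound to a CH2 group. At ωB97M-V/def2-TZVP//B3LYP-D3(BJ)/def2-SVP in the gas phase, all energies are electronic; a barrier counts from the minimum at the reactant end of the path. Half of the card's barriers lie under 41.9 kcal/mol, half over it; the middle eight tenths reach from 41.4 kcal/mol to 42.7 kcal/mol. The card's test on itself: each member is left out in turn and given the median of the others; the mean absolute error is 0.4 kcal/mol, and 100% of the estimates lie within two kcal/mol. The estimate for this reaction is 41.9 kcal/mol: the median of the members beside it. Computed, this reaction's barrier comes to 41.8 kcal/mol. This barrier lies inside the span in which eight of ten of the card's barriers lie. Estimate and calculation lie 0.1 kcal/mol apart, the estimate too high; on the mean the card errs by 0.4 kcal/mol, so this miss is the smaller. At the saddle point, C6-N8: between 2.20 Å and 2.24 Å in eight of ten of the card's reactions, 2.21 Å by the card's estimate, 2.20 Å in the calculation; C6-C4: between 1.56 Å and 1.58 Å in eight of ten of the card's reactions, 1.57 Å by the card's estimate, 1.56 Å in the calculation; N8-O5: between 1.91 Å and 1.94 Å in eight of ten of the card's reactions, 1.93 Å by the card's estimate, 1.92 Å in the calculation; C2-O3: between 2.15 Å and 2.24 Å in eight of ten of the card's reactions, 2.19 Å by the card's estimate, 2.24 Å in the calculation.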